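A: What does it cost to make the new bond in this step: `[CH2:1]=[CH:8]COc1[c:9]c(c(O)cc1[C@H](CC[C@H]1OC1(C)C)C)C>>C1[C@@H:8]([CH2:1])[c:9]2c(O1)c(cc(c2C)O)[C@H](CC[C@@H]1C(C)(O1)C)C`?

B: Read the drawings before any number. What changes?

A: C9 is the radical centre on the benzene ring. It carries no substituent and is flanked by the carbon bearing the methyl group and the carbon bearing the allyl ether oxygen. C8-C9 forms, and nothing breaks as drawn. C1-C8 turns into a single bond. In the product, C1 is a methylene radical outside the new ring. The drawing shows a closure of a five-membered ring by an aryl radical on an allyl group.

B: What sits on the two alkene carbons?

A: C8 carries one hydrogen and the methylene group that ties it to the ether oxygen. C1 is the terminal methylene group. Neither the hydroxyl group nor the epoxide on the side chain takes part in a bond drawn as changing.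

B: Then two questions on geometry. How long is C8-C9 in the transition structure, and how long is C1-C8 there?

A: The optimised structure has C8-C9 measuring 2.32 Å at the saddle point, with C1-C8 of length 1.34 Å at the saddle.

B: And what do the structures on either side show for these bonds?

A: The reactant shows C1-C8 at 1.32 Å at the path's start. The product shows a C1-C8 length of 1.48 Å at the product end and C8-C9 at 1.52 Å at the path's product end.

B: Now the cost. What kind of numbers are we reading?

A: Energies and geometries were produced by a neural network potential named OrbMol v2. For the energies, gas-phase electronic energy is meant, counted from the starting minimum.

B: How high is it, then?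

A: The step has a barrier of 1.9 kcal/mol. The barrier is that of a single starting conformer.

B: And where does the step finish?

A: It comes with a -35.0 kcal/mol reaction energy between the two end minima. The potential aims to copy ωB97M-V/def2-TZVPD.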